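`CC(C)C[C@H:9]([CH3:2])[O:7][CH:8]=[O:1]>>CC(C)C[CH:9]=[CH2:2].[O:7]=[CH:8][OH:1]`

`CC(=O)c1ccc([C@@H:9]([CH3:2])[O:7][CH:8]=[O:1])cc1>>CC(=O)c1ccc([CH:9]=[CH2:2])cc1.[O:7]=[CH:8][OH:1]`

The pair shown is made of two reactions of a single class: each time, from left to right as drawn, an ester pyrolysis (syn elimination of an acid from a carboxylic or carbonic ester).

The single change between the two structures is the group on C9: an isobutyl group in the isobutyl member, a 4-acetylphenyl group in the 4-acetylphenyl member. The left-hand side of each reaction holds one molecule, a formate ester. In it, C9 is bonded to the methyl carbon C2 and to the ester oxygen O7; O7 is bonded to the formyl carbon C8, and C8 carries the carbonyl oxygen O1. H2 is a hydrogen of the methyl carbon C2. The right-hand side holds two molecules: an alkene built on C9 and C2, and formic acid. The bond H2-O1 is new on the right-hand side. The bonds H2-C2 and C9-O7 are gone. C2-C9 rises to a double bond, O7-C8 rises to a double bond, and C8-O1 drops to a single bond. On both sides, the changed group sits on C9, an atom whose bonds change. The atom that joins it to C9 is a methylene carbon in the isobutyl member and a ring carbon in the 4-acetylphenyl member. In the 4-acetylphenyl member, the acetyl group stands further off, para to that ring carbon.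

Either member's reaction energy is a difference between the separate, relaxed molecules of the two sides: right-hand side less left-hand side; structures are not part of the comparison: reactants and products are the gas-phase ones in both media; reaction energies are ranked with their signs, the more negative being the lower, and not ranked at 1.0 kcal/mol or less apart; what is compared throughout is the electronic reaction energy at B3LYP-D3(BJ)/def2-SVP.

In the gas phase, 23.8 kcal/mol is computed as the reaction energy of the isobutyl member, 18.9 kcal/mol as that of the 4-acetylphenyl member, so that the 4-acetylphenyl member lies 4.9 kcal/mol lower.

For the reaction energy in a conductor-like polarizable continuum model of acetonitrile the calculation returns 20.9 kcal/mol for the isobutyl member and 16.0 kcal/mol for the 4-acetylphenyl member; the two differ by 4.9 kcal/mol, with the 4-acetylphenyl member the lower.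

The difference, the 4-acetylphenyl member's reaction energy less the isobutyl member's, is itself a reaction energy: that of a formal exchange, the 4-acetylphenyl member's reaction run forwards and the isobutyl member's run backwards.

Between the gas phase and the conductor-like model of acetonitrile the shifts in reaction energy are -2.9 kcal/mol for the isobutyl member, -2.9 kcal/mol for the 4-acetylphenyl member; the difference is -4.9 kcal/mol both times: unchanged to the tenth.

From 220 reactions of this class 204 pairs were formed and counted: this change of medium shifts a reaction energy by 2.9 kcal/mol and the difference within a pair by 0.4 kcal/mol, median sizes; in eight pairs out of ten the difference changes by at most 0.7 kcal/mol; 128 pairs can be ranked in the gas phase, and in the conductor-like model of acetonitrile the ranking is unchanged in 115, reversed in none and lost, as too close, in 13; this pair was itself counted for the class.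

On a further pair from this class, the difference in the gas phase is kept as the estimate in the conductor-like model of acetonitrile, with 0.7 kcal/mol either way covering eight cases out of ten; in 115 of the 128 ranked pairs the lower member stays the same; single reaction energies are shifted at least twice as much, 2.9 kcal/mol against 0.4 kcal/mol in the median; what is measured is the change of medium, not the error of the continuum model.

In this pair the difference is the same to the tenth at both settings, within the rule's 0.7 kcal/mol; in the gas phase as in the conductor-like model of acetonitrile, the lower reaction energy belongs to the 4-acetylphenyl member.

How often such an estimate holds was counted on some computed cases of the class; for further cases it may hold less often.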